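I start with the drawing, `C[C:4](C)=[N:1][CH:3](N)[OH:6]>>C[C:4](C)(/[N:1]=[CH:3]/N)[OH:6]`. C4 carries two methyl groups and a double bond to N1. N1 is singly bonded to C3. C3 carries one hydrogen, an amino group and the hydroxyl oxygen O6. In `C[C:4](C)([OH:6])/[N:1]=[CH:3]/N` the hydroxyl group sits on C4, next to the two methyl groups, and C3 keeps its hydrogen and its amino group.

Now I list the bonds. C4-O6 forms. C3-O6 breaks. C4-N1 drops to a single bond. C3-N1 rises to a double bond. The hydroxyl group keeps its hydrogen on both sides of the arrow. So O6 passes from C3 to C4 across N1. I count the atoms involved: N1, C3, O6, C4. At the saddle point the reacting atoms form a ring of four atoms.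

The saddle point and the minima on both sides of it were optimised at B3LYP-D3(BJ)/def2-SVP. Every other level here is a single point on those structures.

My questions are plain. How high is the barrier for this hydroxyl shift? What does each of the other levels make of it? How much energy separates the two minima?

I fix the convention before any energy: what follows is electronic energy at B3LYP-D3(BJ)/def2-SVP in the gas phase wherever nothing else is named, with each barrier counted from the minimum at the reactant end of the path.

Barriers come before anything else. Keeping the structures of the saddle point and of the minima on both sides as B3LYP-D3(BJ)/def2-SVP gave them, the barrier in electronic energy above the minimum at the reactant end of the path in the gas phase is 49.5 kcal/mol at B3LYP-D3(BJ)/def2-SVP, 50.5 kcal/mol at B3LYP/def2-SVP, 56.0 kcal/mol at M06-2X/def2-TZVP and 52.0 kcal/mol at ωB97M-V/def2-TZVP.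

Next the two ends of the path. With the geometry's own level I get a reaction energy in electronic energy between the minima at the two ends of the path at B3LYP-D3(BJ)/def2-SVP in the gas phase that comes to -8.6 kcal/mol. Leaving out the dispersion term, I find a reaction energy in electronic energy between the minima at the two ends of the path at B3LYP/def2-SVP//B3LYP-D3(BJ)/def2-SVP in the gas phase that comes to -8.5 kcal/mol. The third level in my list yields a reaction energy in electronic energy between the minima at the two ends of the path at M06-2X/def2-TZVP//B3LYP-D3(BJ)/def2-SVP in the gas phase that comes to -7.4 kcal/mol. The fourth has a reaction energy in electronic energy between the minima at the two ends of the path at ωB97M-V/def2-TZVP//B3LYP-D3(BJ)/def2-SVP in the gas phase that comes to -7.1 kcal/mol.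

Now the shifts against the geometry's own level, in the same order of levels. In electronic energy in the gas phase, the change from B3LYP-D3(BJ)/def2-SVP to M06-2X/def2-TZVP//B3LYP-D3(BJ)/def2-SVP raises the barrier, counted from the minimum at the reactant end of the path, by 6.5 kcal/mol. In electronic energy in the gas phase, the change from B3LYP-D3(BJ)/def2-SVP to ωB97M-V/def2-TZVP//B3LYP-D3(BJ)/def2-SVP raises the barrier, counted from the minimum at the reactant end of the path, by 2.5 kcal/mol.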